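`C[Se@@:1](=[O:6])[C:7](C)(CCCC#N)[CH3:5]`

H5-O6, H5-C5 and C7-Se1 are the bonds to be made and broken in `C[Se@@:1](=[O:6])[C:7](C)(CCCC#N)[CH3:5]>>C[Se:1][OH:6].C[C:7](CCCC#N)=[CH2:5]`. As drawn, from left to right, this step is a selenoxide syn elimination. The reactant is a selenoxide in which Se1 carries a methyl group, the oxygen O6, drawn with a double bond, and the carbon C7; Se1 is a stereocentre as drawn. C7 bears no hydrogen: besides Se1 it holds a methyl group, the methyl carbon C5 and a chain of three methylene groups ending in a cyano group. H5 is one of the three hydrogens on C5. H5-C5 breaks, H5-O6 forms, C7-Se1 breaks, Se1-O6 drops to a single bond, and C5-C7 rises to a double bond. Two molecules come out: `C[Se:1][OH:6]`, a selenenic acid whose Se1 now bears the methyl group and O6, with the former H5 on O6, and the alkene `[CH2:5]=[C:7](C)CCCC#N`, whose C5 is a methylene end. Electronic energies in the gas phase, barriers from the reactant at its lowest located minimum; both levels on geometries from B3LYP-D3(BJ)/def2-SVP. From B3LYP-D3(BJ)/def2-SVP to B3LYP-D3(BJ)/def2-TZVP this step's barrier goes from 17.7 kcal/mol to 19.9 kcal/mol: by +2.2 kcal/mol. In its class the 151 steps computed alike have a median move of +2.6 kcal/mol; eight of ten are found in the span from +1.6 kcal/mol to +3.2 kcal/mol: this step lies inside that span. Take what B3LYP-D3(BJ)/def2-SVP gives for the barrier of a next step computed alike, add the class's median, and the result estimates the B3LYP-D3(BJ)/def2-TZVP barrier within an allowance of 1.0 kcal/mol: among the steps counted the allowance covered eight of ten or more. With no median added, this step's two barriers, 17.7 kcal/mol and 19.9 kcal/mol, are 2.2 kcal/mol apart; with the median added the sum reads 20.3 kcal/mol and misses by 0.4 kcal/mol: within the allowance. The 151 steps counted do not include this step.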